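A blind forecast of this step starts from the drawn structures, the list of bonds that change, the level, the medium and the question asked; it starts from no number of the calculation, and whatever the forecaster could say about energies or distances had to come from the drawing alone. The step as drawn is `FC(F)[CH2:4][OH:3].C[C:1](CCC#N)=[O:9]>>FC(F)[CH:4]=[O:3].C[C@H:1](CCC#N)[OH:9]`. As drawn, from left to right, this step is an uncatalysed transfer of two hydrogens from an alcohol to a carbonyl group. Partner A is `[OH:3][CH2:4]C(F)F`, which bears O3, C4, H4 and H3, and partner B is `C[C:1](=[O:9])CCC#N`, which bears C1 and O9. In partner A, C4 carries the oxygen O3, the hydrogen H4, a second hydrogen and the difluoromethyl group, and H3 sits on O3. In partner B, C1 is the carbonyl carbon, double-bonded to O9, and it carries a methyl group and a chain of two methylene units that ends in the cyano group. Reading the drawing, H4 passes from C4 to C1 and H3 passes from O3 to O9. The bonds H4-C4 and O3-H3 break, H4-C1 and H3-O9 form, C4-O3 rises to a double bond and C1-O9 drops to a single bond.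

From these structures the forecaster reasoned that both hydrogens would move in one coupled passage. It reasoned that H4 would travel as a hydride and H3 as a proton. With no metal or base at hand to relay the proton or polarise the carbonyl, the barrier should rest on the hydride transfer between the two carbons. The forecaster argued that the difluoromethyl group would make H4 less hydridic and would destabilise the positive charge developing at C4. It thought that the poorly stabilised difluorinated aldehyde would make the step somewhat uphill and would push the transition state past the midpoint in the hydride coordinate. The forecaster pictured H4 as roughly shared between C4 and C1 at the transition state. It expected the proton transfer between the oxygens to be easier and to lag slightly, with O3-H3 only moderately stretched. The forecaster concluded that the late hydride transfer and the lagging proton transfer would balance in a central transition state. It guessed a figure for the barrier and one for each of the two breaking bonds.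

For the energies, here the level is ωB97M-V/def2-TZVP//B3LYP-D3(BJ)/def2-SVP in the gas phase, energies are told in electronic energy and a barrier is measured from the separated molecules, save where something else is named. How far apart do the two sides lie? The calculation gives a reaction energy that comes to 11.0 kcal/mol between the separate, relaxed molecules of the two sides, in electronic energy at ωB97M-V/def2-TZVP//B3LYP-D3(BJ)/def2-SVP in the gas phase. What does it cost to bring the partners into the shape of the saddle point? The 56.3 kcal/mol of electronic energy to distort partner A, the 19.3 kcal/mol of electronic energy to distort partner B and the electronic interaction energy of -52.1 kcal/mol between them add up to the barrier of 23.5 kcal/mol in electronic energy above the separated molecules at B3LYP-D3(BJ)/def2-SVP in the gas phase. The passage itself presents a 34.3 kcal/mol barrier above the separated molecules, in electronic energy at ωB97M-V/def2-TZVP//B3LYP-D3(BJ)/def2-SVP in the gas phase. The blind forecast of 38.0 kcal/mol for the barrier in electronic energy above the separated molecules at ωB97M-V/def2-TZVP//B3LYP-D3(BJ)/def2-SVP in the gas phase came out 3.7 kcal/mol too high.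

What does the saddle point look like? It is a structure with a single imaginary frequency of 1464i cm-1. Along the breaking carbon-hydrogen bond the path opens with an H4-C4 distance of 1.10 Å at the reactant end of the path, and the saddle point has an H4-C4 distance of 1.34 Å at the transition state. The forecast of 1.35 Å for H4-C4 came out 0.01 Å too long, which counts as a hit. On the oxygen side the optimised structures give an O3-H3 distance of 0.97 Å at the reactant end of the path and an O3-H3 distance of 1.24 Å at the transition state. The forecast of 1.15 Å for O3-H3 came out 0.09 Å too short, which counts as a hit. On the receiving side the saddle point has an H4-C1 distance of 1.37 Å and an H3-O9 distance of 1.15 Å. The path ends with an H4-C1 distance of 1.10 Å at the product end of the path and an H3-O9 distance of 0.97 Å.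

How far has each bond come? Bond orders are Wiberg bond orders in the IAO basis and charges are IAO charges, at B3LYP-D3(BJ)/def2-SVP. The bond order of H4-C1 at the transition state, 0.45, and that of H3-O9, 0.49, are about the same, and the bond order of H4-C4 at the transition state, 0.47, is larger than that of O3-H3, 0.38. For the hydrogen passing between the carbons, H4-C4 has covered 49% of the way to its product bond order at the transition state, and H4-C1 has covered 48% of the way to its product bond order. For the hydrogen passing between the oxygens, O3-H3 has covered 55% of the way to its product bond order, and H3-O9 has covered 56% of the way to its product bond order. By this measure the proton transfer is slightly ahead of the hydride transfer, so the forecast that the proton would lag does not hold. Charge passes between the molecules as well: partner A has given up 0.16 e of charge at the transition state, and partner B has taken up 0.16 e of charge at the transition state. The frontier orbitals of the two molecules offer a comparison of their own: the gap from the HOMO of partner A to the LUMO of partner B at B3LYP-D3(BJ)/def2-SVP, 7.0 eV, is smaller than the gap from the HOMO of partner B to the LUMO of partner A at B3LYP-D3(BJ)/def2-SVP, 8.8 eV. For the look of the transition state as a whole, on average the four forming and breaking bonds stand at 52% of their change in bond order at the transition state, with a synchronicity of 0.96 at the transition state. The blind forecast that the transition state would be central holds: this is a central transition state.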